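Which atoms make up the ring in which the bonds of this step change? At the saddle point of `C[CH3:4].O=[C:5](O)[OH:9]>>C[CH2:4][C:5](=O)O.[OH2:9]` the reacting atoms C4, C5, O9 and H4 form a ring of four atoms. A carbon-carbon bond forms, a hydrogen-oxygen bond forms, a carbon-hydrogen bond breaks and a carbon-oxygen bond breaks: this step and the other members of its class, steps that start from two molecules, taken from a public data set and computed anew, share this pattern of bonds. For the class it counts which bonds change and which of them share an atom, nothing else in the molecules; no member has more than 10 non-hydrogen atoms.

What are the two molecules as drawn? One, `C[CH3:4]`, is ethane: two carbon atoms joined by a single bond, with only hydrogen besides. C4 is one of these carbons, and it bears the other carbon as a methyl group, two unnamed hydrogens and H4. The other molecule, `O=[C:5](O)[OH:9]`, is carbonic acid. Its only carbon, C5, bears three oxygens: one by a double bond, one as an unlabelled hydroxyl group, and O9, a hydroxyl oxygen with its own hydrogen.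

Between which atoms do the bonds change? C4-H4 breaks, and C5-O9 breaks. C4-C5 forms between the two labelled carbons, and H4-O9 forms between the named hydrogen and the labelled oxygen.

What is new in the products? C4 now bears C5 in place of H4, and the new bond gives a chain of three carbons, `C[CH2:4][C:5](=O)O`, propanoic acid, whose C5 bears the doubly bound oxygen and the unlabelled hydroxyl group. O9 now bears the former H4 beside its own hydrogen, as the oxygen of water, `O`.

In this class two molecules meet at the saddle point; level, geometries and harmonic frequencies: B3LYP-D3(BJ)/def2-SVP; ideal gases, 298.15 K, 1 atm each; barriers count from the separated molecules. Zero-point energy, thermal enthalpy and entropy all change on the way up; the first two changes, and minus the temperature times the third, make the electronic barrier a free energy of activation. This step's barrier is 81.0 kcal/mol in electronic energy and 87.4 kcal/mol in free energy: a correction of +6.4 kcal/mol. The entropy term alone comes to +10.0 kcal/mol: at the saddle point two molecules move as one unit, and free motion has turned into vibration. 71 steps counted for the class: a median correction of +8.2 kcal/mol, four in five between +6.4 kcal/mol and +9.4 kcal/mol; this step's correction lies at the lower end of that range. For a further step of the class: its electronic barrier plus 8.2 kcal/mol, margin 1.8 kcal/mol: enough in at least four of five counted steps. 81.0 kcal/mol plus 8.2 kcal/mol makes 89.2 kcal/mol; computed: 87.4 kcal/mol; the gap, 1.8 kcal/mol, lies inside the margin.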